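Note to self, one step, starting from the drawing: `O=[S:8]1CCC1.Clc1ccc([C:6](=[O:1])[O:4][OH:9])cc1>>O=[S:8]1(=[O:9])CCC1.Clc1ccc([C:6]([OH:1])=[O:4])cc1`. S8 sits in a four-membered ring with three methylene carbons, two of them bonded directly to it, and it already carries one doubly bonded oxygen that has no label. In the other molecule C6 is the carbonyl carbon: it bears O1 by a double bond, O4 by a single bond, and a benzene ring with chlorine on the carbon para to C6. O4 is single-bonded to O9 through the peroxide link, and O9 bears H9. Neither O1 nor O4 carries a hydrogen on the left. As drawn, from left to right, this step is an oxidation of a sulfoxide to a sulfone by a peracid. The barrier is computed for the neutral sulfoxide and the neutral peracid in the gas phase, so it gives no rate, and this step alone does not show how a sulfoxide compares with its sulfide. Now the bonds, as drawn. O9 swaps its partners: S8-O9 forms, O9-O4 breaks, and O9-H9 breaks as well. Read along the peracid, the atoms run O1, C6, O4, O9, H9, with O1 and H9 as the two ends of that five-atom chain. H9-O1 forms between those two ends. At C6 the two oxygens trade roles: C6-O1 drops to a single bond and O4-C6 rises to a double bond. New on the right: S8 is a sulfone sulfur with O9 as its second doubly bonded oxygen, and C6 heads a carboxylic acid, with O4 as its carbonyl oxygen and O1 as its hydroxyl oxygen carrying H9. Both barriers count from the separated molecules, at B3LYP-D3(BJ)/def2-SVP, with geometries and harmonic frequencies of that level, as ideal gases at 298.15 K and 1 atm each; in this class two molecules meet at the saddle point. A Gibbs free energy of activation adds to the electronic barrier the changes in zero-point energy, thermal enthalpy and, times minus the temperature, entropy. The electronic barrier of this step, 5.2 kcal/mol, becomes 16.8 kcal/mol in free energy: the correction amounts to +11.6 kcal/mol. Two molecules become one unit at the saddle point, so free motion turns into vibration: the entropy term alone comes to +11.4 kcal/mol. Among 53 steps of this class the correction runs from +10.4 kcal/mol to +11.7 kcal/mol in four cases of five, with +11.0 kcal/mol as its median; the step told here lies inside that range. For a further step of the class: its electronic barrier plus 11.0 kcal/mol, margin 0.7 kcal/mol: enough in at least four of five counted steps. This step's own sum, 16.2 kcal/mol, misses the computed 16.8 kcal/mol by 0.6 kcal/mol: inside the margin.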